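The question is which bonds are made and broken between the labelled atoms in `C/[CH:2]=[S+:7]/[O-:3].O=C(C1CC1)[CH:4]=[CH2:5]>>C[C@@H:2]1[S:7][O:3][CH2:5][C@H:4]1C(=O)C1CC1`, and what sits at those atoms.

As drawn, from left to right, this step is a 1,3-dipolar cycloaddition of a sulfine (a thiocarbonyl oxide) to an alkene.

This sulfine has two forms, and this step starts from the one with the larger group on carbon across from the oxygen; its barrier and reaction energy count from that form alone.

C2-C4 and O3-C5 are the two bonds to make, and no bond breaks as drawn. The sulfine is a chain of three atoms. C2 carries a methyl group and a hydrogen and is doubly bonded to S7, which bears the positive formal charge; O3, singly bonded to S7, bears the negative one. The partner is cyclopropyl vinyl ketone: C5 is a methylene end, and C4 carries a hydrogen and the carbonyl group, whose carbon also bears the cyclopropyl ring. C2-S7 drops to a single bond, and C4-C5 drops to a single bond. The product is a five-membered ring of C2, C4, C5, O3 and S7 with no formal charge on any atom. The methyl group stands on C2 and the cyclopropyl carbonyl group on C4, and both of these ring carbons are stereocentres.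

Barriers are told in electronic energy, at B3LYP-D3(BJ)/def2-SVP; no structure was relaxed in a solvent model: each such model acts on the gas-phase geometries as they are; barriers are heights above the separated molecules.

For this step the calculation gives a barrier of 4.0 kcal/mol in the gas phase and of 5.6 kcal/mol in a conductor-like polarizable continuum model of toluene, and the shift is +1.6 kcal/mol.

Looking at all 492 counted steps of this class, eight of ten shifts lie from +0.7 kcal/mol to +1.9 kcal/mol, around a median of +1.3 kcal/mol; this step is one of the counted; it lies within that span.

For a further step that belongs to this class, the barrier in the conductor-like model of toluene is estimated as the one in the gas phase plus 1.3 kcal/mol; the margin on that is 0.6 kcal/mol, the farthest that the span runs from its median; no error of a continuum model is in that margin, only the spread of the shift.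

On the present step 4.0 kcal/mol plus 1.3 kcal/mol comes out at 5.3 kcal/mol; in the conductor-like model of toluene the calculation finds 5.6 kcal/mol; the two lie 0.3 kcal/mol apart, inside the margin; without the 1.3 kcal/mol of the rule the gap is 1.6 kcal/mol. A basis as small as def2-SVP describes oxidised sulfur poorly. On the same geometries the more reliable ωB97M-V/def2-TZVP gives this step a gas-phase barrier of 15.4 kcal/mol.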